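Start with what the drawings show. Both reactions use the same quinone, `O=C1[CH:6]=[CH:7]C(=O)C(F)=C1`, whose ring carbons C6 and C7 each carry one hydrogen and stand next to a carbonyl carbon; the fluorine of that ring sits on a carbon outside the reacting atoms. The dienes differ in one group. The fluoro member brings `[CH2:9]=[CH:8]/[CH:4]=[CH:5]/F`, the methyl member brings `[CH2:9]=[CH:8]/[CH:4]=[CH:5]/C`, and in each the group stands on C5, the diene end that takes up a new bond to C7. The methylene end, C9, takes up a new bond to C6. In both reactions C5-C7 and C9-C6 form, and the reacting atoms make a ring of six atoms in an endo transition state. The group that changes sits directly on an atom that gains a bond.

What did the forecaster make of this change? From the structures alone the forecaster reasoned that the methyl group would raise the occupied frontier level of the diene and make it a better nucleophile toward the quinone. The forecaster argued that the fluoro group would pull density out of the diene and leave it less nucleophilic. It concluded that the methyl member should have the lower barrier. The forecaster also guessed a size for the gap and expected donor versus acceptor character at C5 to be its main source.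

Now the barriers themselves. Barriers are counted from the separated molecules; unless something else is named they are given in electronic energy, in the gas phase, at ωB97M-V/def2-TZVP//B3LYP-D3(BJ)/def2-SVP. The blind forecast that the methyl member would have the lower barrier holds: the barrier in electronic energy above the separated molecules at ωB97M-V/def2-TZVP//B3LYP-D3(BJ)/def2-SVP in the gas phase for the fluoro member, 13.4 kcal/mol, is higher than that for the methyl member, 10.8 kcal/mol. What separates the two? The barrier in electronic energy above the separated molecules at ωB97M-V/def2-TZVP//B3LYP-D3(BJ)/def2-SVP in the gas phase of the fluoro member lies 2.6 kcal/mol above that of the methyl member. The blind forecast of 2.5 kcal/mol for the gap by which the methyl member would lie below the other, both barriers taken in electronic energy above the separated molecules at ωB97M-V/def2-TZVP//B3LYP-D3(BJ)/def2-SVP in the gas phase, came out 0.1 kcal/mol too small, which counts as a hit.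

Does a difference in energy come with a difference in the forming bonds? That has to be looked at in each transition state. The charges are IAO charges and the bond orders are of Wiberg's kind, in the IAO basis, at B3LYP-D3(BJ)/def2-SVP. The changed group stands on C5. The bond to ask about next is C5-C7, with C9-C6 beside it. Where on the path does each member stand? The transition state is early in both members. How far have the forming bonds come on average, and what do the other reacting carbons carry? The two members are about the same in the mean share of their change in bond order that the two forming bonds have made, the charge on C9, the charge on C6 and the charge on C7, all at the transition state. Do the two forming bonds keep pace within the methyl member? C9-C6 is further along than C5-C7 at the transition state of the methyl member. How evenly do they change in each member? The synchronicity at the transition state of the fluoro member, 0.82, is larger than that at the transition state of the methyl member, 0.64. What of C5 itself, the atom that carries the group? The charge on C5 at the transition state of the methyl member, -0.05 e, is more negative than that at the transition state of the fluoro member, 0.20 e.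

And where does each reaction end? In both products C8-C4 rises to a double bond, and C9-C8, C4-C5 and C6-C7 each drop to a single bond. How much energy does each step release? The reaction energy in electronic energy between the separate, relaxed molecules of the two sides at ωB97M-V/def2-TZVP//B3LYP-D3(BJ)/def2-SVP in the gas phase for the fluoro member, -45.6 kcal/mol, is lower than that for the methyl member, -42.3 kcal/mol.

One check remains. The barrier in electronic energy above the separated molecules at B3LYP-D3(BJ)/def2-SVP in the gas phase for the fluoro member, 6.5 kcal/mol, is higher than that for the methyl member, 3.2 kcal/mol.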